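`C[N:4]([SiH3:2])[CH:7]=[O:6]`

The amide nitrogen N4 carries a methyl group and a silyl group, and C7 carries the double-bonded oxygen O6. The hydrogen member is drawn as `C[N:4]([SiH3:2])[CH:7]=[O:6]>>C/[N:4]=[CH:7]/[O:6][SiH3:2]`, and the 3-chlorophenyl member as `C[N:4]([SiH3:2])[C:7](c1cccc(Cl)c1)=[O:6]>>C/[N:4]=[C:7](\c1cccc(Cl)c1)[O:6][SiH3:2]`. In both, the silicon Si2 moves from nitrogen to oxygen: the Si2-O6 bond forms and the Si2-N4 bond breaks. N4-C7 rises to a double bond and C7-O6 drops to a single bond.

What is changed? Only the group on C7, which is hydrogen in one member and a 3-chlorophenyl ring in the other. C7 stands next to both N4 and O6, the two atoms that exchange the silicon. The chlorine sits meta on the ring, further off.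

What would this change do to the barrier? The forecaster reasoned that the group on C7 would stay clear of the silyl group in both members. It concluded that the electronic side would decide the matter. The forecaster pictured the migrating silicon as positively polarized and the nitrogen-carbon-oxygen unit as anion-like at the transition state. It reasoned that a group able to take charge from that unit should stabilize this arrangement. The forecaster expected the aryl ring to spread charge by conjugation and the meta chlorine to add an inductive pull, while hydrogen would offer neither, but the premise about conjugation is mistaken: such an anion carries its charge on N4 and O6 and cannot delocalize it into a ring on the middle carbon, C7. On that premise, the forecaster also reasoned that the reactant of the aryl member would gain less from conjugation than the transition state would. The forecaster expected the 3-chlorophenyl member to have the lower barrier, and it guessed a figure for the gap between the two.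

Energies are given in electronic energy at ωB97M-V/def2-TZVP//B3LYP-D3(BJ)/def2-SVP in the gas phase, unless something else is named, and a barrier is counted from the reactant at its lowest located minimum. The blind forecast that the 3-chlorophenyl member would have the lower barrier holds: the barrier in electronic energy above the reactant at its lowest located minimum at ωB97M-V/def2-TZVP//B3LYP-D3(BJ)/def2-SVP in the gas phase for the hydrogen member, 13.9 kcal/mol, is higher than that for the 3-chlorophenyl member, 10.2 kcal/mol. On the size of the gap, the blind forecast of 1.5 kcal/mol for the gap by which the 3-chlorophenyl member would lie below the other, both barriers taken in electronic energy above the reactant at its lowest located minimum at ωB97M-V/def2-TZVP//B3LYP-D3(BJ)/def2-SVP in the gas phase, came out 2.2 kcal/mol too small. Side by side, the barrier in electronic energy above the reactant at its lowest located minimum at ωB97M-V/def2-TZVP//B3LYP-D3(BJ)/def2-SVP in the gas phase of the 3-chlorophenyl member lies 3.7 kcal/mol below that of the hydrogen member.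

What do the two transition states look like? Bond orders are Wiberg bond orders in the IAO basis, at B3LYP-D3(BJ)/def2-SVP. The changed group stands on C7, and O6 is joined to C7. The next bond to ask about is Si2-O6. The optimised structures show an Si2-O6 distance of 1.95 Å at the transition state of the hydrogen member and an Si2-O6 distance of 1.92 Å at the transition state of the 3-chlorophenyl member.

Then the breaking bond, Si2-N4: the two members are about the same in the Si2-N4 distance, the mean share of their change in bond order that the two forming and breaking bonds have made and the synchronicity, all at the transition state. On the position along the path, the transition state is central in both members.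

Where does the step end? In both products the silyl group stands on O6 and N4 is doubly bonded to C7. The reaction energy in electronic energy between the separate, relaxed molecules of the two sides at ωB97M-V/def2-TZVP//B3LYP-D3(BJ)/def2-SVP in the gas phase for the hydrogen member, 2.6 kcal/mol, and that for the 3-chlorophenyl member, 3.1 kcal/mol, are about the same.

How far does the effect on the barrier hang on the method? The barrier in electronic energy above the reactant at its lowest located minimum at B3LYP-D3(BJ)/def2-SVP in the gas phase for the 3-chlorophenyl member, 11.9 kcal/mol, is lower than that for the hydrogen member, 16.5 kcal/mol.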